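How high is the barrier when this diazo amide meets this fluorinated alkyne, and how far does that figure differ from one calculation to the next?

The place to begin is the ring of atoms in which the bonds change, and the reaction as drawn leads us to it: `CN(C)C(=O)[CH:8]=[N+:6]=[N-:9].FC(F)(F)[C:2]#[CH:7]>>CN(C)C(=O)[C@H:8]1[N:6]=[N:9][CH:7]=[C:2]1C(F)(F)F`.

Read the left-hand molecule along its chain. C8 carries one hydrogen and the dimethylamide group, and it is double-bonded to N6, which bears a formal positive charge. N6 is double-bonded in turn to N9, which bears a formal negative charge. That makes a chain of three atoms whose two ends are C8 and N9. The other molecule has a triple bond between C2 and C7; C2 carries the trifluoromethyl group and C7 carries one hydrogen.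

Now look across the arrow. In the product, C8 is bonded to C2 and N9 is bonded to C7, so the two ends of the chain have added across the two carbons of the triple bond. Those are the two bonds that form, C8-C2 and N9-C7. Count round the atoms they connect: C8, N6, N9, C7, C2. At the saddle point these reacting atoms form a ring of five atoms, and the calculation describes the amide carbonyl group there as s-cis to the reacting C8-N6 double bond.

Then take the bonds already present. C8-N6 drops to a single bond. C2-C7, a triple bond on the left of the arrow, drops to a double bond. N6-N9 is drawn as a double bond on both sides. No atom leaves, and the formal charges on N6 and N9 are gone as drawn. The product `CN(C)C(=O)[C@H:8]1[N:6]=[N:9][CH:7]=[C:2]1C(F)(F)F` holds a ring of five atoms with one carbon-carbon double bond and one nitrogen-nitrogen double bond. C8 now has four partners: its hydrogen, the amide carbon, N6 and C2. The trifluoromethyl group stands on C2, next to C8 in the ring.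

Each number in a solvent rests on single points at the gas-phase geometries, in electronic energy at B3LYP-D3(BJ)/def2-SVP, and is set against the gas phase; the barrier is counted from the complex of the two partners; up to 0.5 kcal/mol counts as about the same. The calculation gives a barrier of 17.5 kcal/mol in the gas phase. In acetonitrile the conductor-like model lowers the barrier by 1.2 kcal/mol and SMD lowers it by 1.8 kcal/mol. In toluene the conductor-like model lowers the barrier by 0.6 kcal/mol and SMD lowers it by 0.9 kcal/mol. In the conductor-like model the barrier comes out 0.6 kcal/mol lower in acetonitrile than in toluene. By charge is meant the IAO charge. The labelled atoms are C8, N6 and N9 of the diazo unit and C2 and C7 of the alkyne, and at them C8-C2 and N9-C7 form, C8-N6 drops to a single bond and C2-C7 drops to a double bond. The labelled atoms bear 0.16 e less charge, whatever its sign, at the transition state than at the reactant end of the path. Take the 7,221 steps computed alike whose labelled atoms bear over 0.10 e less charge, signs aside, at the transition state: in every 100 of them acetonitrile in the conductor-like model lowers the barrier in 31, leaves it about the same in 37 and raises it in 32; this step is among the 31 with the lower barrier; in SMD acetonitrile lowers this step's barrier.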